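Start with the bonds that have to be made and broken, and read their atom labels off the reaction: `N[CH2:5][C@H:9](N)[CH:1]=O>>N/[CH:5]=[CH:9]\N.O=[CH2:1]`. The steps classed with this one are steps that start from one molecule, taken from two public data sets and computed anew; they share one pattern of bonds with it: a carbon-hydrogen bond forms, a carbon-carbon bond breaks, a carbon-hydrogen bond breaks and a carbon-carbon single bond becomes a double bond. For the class it counts which bonds change and which of them share an atom, nothing else in the molecule; no member has more than 10 non-hydrogen atoms.

Which bonds are they here? C1-H5 forms, C5-H5 and C9-C1 break, and C9-C5 rises to a double bond. What are you starting from? The reactant is a diamino aldehyde, an open chain of three carbons. C1 is the aldehyde carbon: it bears one hydrogen and a double bond to oxygen, and its single bond runs to C9. C9 is the stereocentre of the chain, with one amino group and one hydrogen. C5 is the methylene end, with the other amino group and two hydrogens, one of which is H5. Where does H5 end up? You find it on C1, the carbon that leaves the chain. At the transition state the reacting atoms C1, H5, C5 and C9 form a ring of four atoms. Two molecules come out. One is formaldehyde, whose carbon C1 now bears two hydrogens and the oxygen. The other is a diaminoethene: C5 and C9 share the new double bond, each bears one amino group and one hydrogen, and the two amino groups are drawn on the same side of that bond.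

Gas phase, electronic energies, barriers from the minimum at the reactant end of the path; the geometries come from B3LYP-D3(BJ)/def2-SVP. From B3LYP-D3(BJ)/def2-SVP to ωB97M-V/def2-TZVP this step's barrier goes from 50.6 kcal/mol to 56.1 kcal/mol: by +5.5 kcal/mol. That move has a median of +2.7 kcal/mol in its class (309 steps computed alike) and runs from +0.1 kcal/mol to +5.4 kcal/mol in eight of ten: this step lies over the upper end of that span. With the median of the class added, the barrier at B3LYP-D3(BJ)/def2-SVP met the one at ωB97M-V/def2-TZVP within 2.7 kcal/mol in eight of ten or more of the counted steps; the same sum and allowance serve for a next step computed alike. With nothing added this step's barriers at B3LYP-D3(BJ)/def2-SVP and at ωB97M-V/def2-TZVP lie 5.5 kcal/mol apart; the class's median added gives a sum of 53.3 kcal/mol, 2.8 kcal/mol away: outside the allowance. This step belongs to the 309 steps counted.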